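`CC(C)/[CH:1]=[S+:9]/[O-:3].CC(=O)[C:8](C)=[CH2:5]>>CC(=O)[C@:8]1(C)[O:3][S:9][C@@H:1](C(C)C)[CH2:5]1`

`CC(C)/[CH:1]=[S+:9]/[O-:3].C[C:8](C=O)=[CH2:5]>>CC(C)[C@H:1]1[S:9][O:3][C@:8](C)(C=O)[CH2:5]1`

One class holds both reactions shown: taken from left to right as drawn, either one is a 1,3-dipolar cycloaddition of a sulfine (a thiocarbonyl oxide) to an alkene.

The one change between the two structures is the group on C8: an acetyl group in the acetyl member, a formyl group in the formyl member. On the left-hand side of each reaction stand two separate molecules. One is the same in both members: the sulfine, in which C1 carries an isopropyl group and a hydrogen and is doubly bonded to S9. S9 bears a positive formal charge and is bonded to O3, which bears a negative one. The other molecule is the alkene, whose C5 is a methylene end and whose C8 carries a methyl group and the group that is changed. On the right-hand side of each reaction stands one molecule, with a ring of five atoms: C1, S9, O3, C8 and C5. Two bonds form in both members, C1-C5 and O3-C8. No bond is lost outright: C1-S9 drops to a single bond, C5-C8 drops to a single bond, and the formal charges on S9 and O3 are gone. The acetyl or formyl group sits directly on C8, an atom whose bonds change: on an alkene carbon on the left-hand side, on a ring carbon bonded to O3 on the right-hand side.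

Gas phase and electronic energy are common to the four reaction energies; the four numbers rest on the structures optimised at B3LYP-D3(BJ)/def2-SVP; lower means further towards the negative; at 1.0 kcal/mol or less apart, two reaction energies are too close to call; one definition serves both members: right-hand side less left-hand side, taken between the separate, relaxed molecules of the two sides. The reaction energies at B3LYP-D3(BJ)/def2-SVP are -46.3 kcal/mol (the acetyl member) and -43.3 kcal/mol (the formyl member); the acetyl member's reaction energy is the lower of the two, by 3.0 kcal/mol. For the reaction energy at ωB97M-V/def2-TZVP the calculation returns -38.1 kcal/mol for the acetyl member and -35.5 kcal/mol for the formyl member; the difference comes to 2.6 kcal/mol, and the lower value belongs to the acetyl member. Run the formyl member's reaction forwards and the acetyl member's backwards, on paper: the energy of that exchange is the formyl member's reaction energy less the acetyl member's. The shifts from B3LYP-D3(BJ)/def2-SVP to ωB97M-V/def2-TZVP are +8.2 kcal/mol (the acetyl member) and +7.8 kcal/mol (the formyl member); with its sign, the difference is +3.0 kcal/mol before and +2.6 kcal/mol after the change, 0.4 kcal/mol apart. Within the class (480 counted pairs from 376 reactions), a reaction energy shifts by 8.2 kcal/mol in the median, a difference by 0.8 kcal/mol (sizes only); eight in ten differences change by 1.7 kcal/mol at most; a lower member is named at B3LYP-D3(BJ)/def2-SVP in 374 pairs; at ωB97M-V/def2-TZVP that member stays lower in 318, gives way in 3, and the call is too close in 53; this pair is part of that count. On a further pair from this class, take the difference as it stands at B3LYP-D3(BJ)/def2-SVP and use that value at ωB97M-V/def2-TZVP: eight pairs out of ten stay within 1.7 kcal/mol; of the 374 ranked pairs the ranking survives in 318; for a single reaction energy the median shift is 8.2 kcal/mol, two times the difference's 0.8 kcal/mol or more; whether either level is right in itself, these counts do not say. This pair: a change of 0.4 kcal/mol in the difference, within the 1.7 kcal/mol that covers eight pairs in ten; the ranking is the same both times: the acetyl member lies lower at B3LYP-D3(BJ)/def2-SVP and at ωB97M-V/def2-TZVP.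

How often such an estimate holds was counted on some computed cases of the class; for further cases it may hold less often.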